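We begin at the reactant end of the path, with every bond as drawn in `C[C:5]1=[C:7](c2ccncc2)[CH2:1]S[CH2:3]1`. Here is the whole step on the board: `C[C:5]1=[C:7](c2ccncc2)[CH2:1]S[CH2:3]1>>C[c:5]1[c:7](-c2ccncc2)[cH:1]s[cH:3]1.[H][H]`. The step drawn here, read from left to right, is a loss of dihydrogen from a five-membered ring (a 1,4-elimination across the ring).

Let us read the ring. It has five atoms: the sulfur, the saturated carbons C1 and C3 on either side of it, and the alkene carbons C7 and C5 between them. C1 is joined to C7 and C3 to C5. C5 carries the methyl group and C7 the pyridine ring, and both stay where they are on the right-hand side. C1 and C3 each start with two hydrogens and each end with one. The ones that leave are H1 from C1 and H3 from C3, and they leave as a single molecule of dihydrogen. Two bonds break, H1-C1 and C3-H3, and one forms, H1-H3. Written with alternating bonds, the ring on the right has a new pattern: C1-C7 and C5-C3 each rise to a double bond, and C7-C5 drops to a single bond. The drawing names the bonds; their timing and the height of the climb are open.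

To follow them we need our conventions. Here the level is B3LYP-D3(BJ)/def2-SVP in the gas phase, energies are told in electronic energy and a barrier is measured from the minimum at the reactant end of the path, save where something else is named. The bond orders are of Wiberg's kind, in the IAO basis.

We look at the two hydrogens H1 and H3 and the carbons that hold them, C1 and C3. In the calculation, at 3% of the stretch of the path in which the bonds change, the electronic energy at B3LYP-D3(BJ)/def2-SVP in the gas phase is 29.6 kcal/mol above the minimum at the reactant end of the path, with H1-H3 at 1.58 Å (bond order 0.04), H1-C1 at 1.19 Å (0.88), C3-H3 at 1.20 Å (0.87).

How high is the top of the path? The climb comes out as a 59.2 kcal/mol barrier above the minimum at the reactant end of the path, in electronic energy at B3LYP-D3(BJ)/def2-SVP in the gas phase. Beside it stands a 62.6 kcal/mol barrier above the minimum at the reactant end of the path, in electronic energy at ωB97M-V/def2-TZVP//B3LYP-D3(BJ)/def2-SVP in the gas phase.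

Where does the transition state lie? Early or late is judged here by the bond orders: on average the three forming and breaking bonds have come 50% of their way at the transition state (early under 40%, late over 60%), which makes it central; the place on the way, in per cent of the stretch, is a second measure. On the stretch itself, 36% of the stretch of the path in which the bonds change lies before the transition state.

Do C3-H3 and H1-C1 change together, or one after the other? Along the path C3-H3 and H1-C1 change together. At the transition state, C3-H3 and H1-C1 are about equally far along. The path has a single stage.

How far along the stretch does each of the three bonds make its change? H1-C1 has made half of its change by 35% of the stretch of the path in which the bonds change, C3-H3 has made half of its change by 35% of that stretch, and H1-H3 has made half of its change by 39% of that stretch.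

We turn once more to H1-H3 and to the two carbons C1 and C3. At 76% of the stretch of the path in which the bonds change, the electronic energy at B3LYP-D3(BJ)/def2-SVP in the gas phase is 44.0 kcal/mol above the minimum at the reactant end of the path, with H1-H3 at 0.78 Å (bond order 0.87), H1-C1 at 1.94 Å (0.09), C3-H3 at 1.95 Å (0.09). The path goes on beyond the point at 76% of that stretch: the energy there is still 29.3 kcal/mol above the minimum at the product end of the path. The calculation gives a reaction energy of 14.7 kcal/mol between the minima at the two ends of the path, in electronic energy at B3LYP-D3(BJ)/def2-SVP in the gas phase.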